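`CO/[CH:3]=[CH:1]/[CH2:7][B:6](Cl)Cl>>CO[C@@H:3]([CH:1]=[CH2:7])[B:6](Cl)Cl`

`C[Si](C)(C)/[CH:3]=[CH:1]/[CH2:7][B:6](Cl)Cl>>C[Si](C)(C)[C@H:3]([CH:1]=[CH2:7])[B:6](Cl)Cl`

Read from left to right, both reactions drawn here are of one class: each is a 1,3-borotropic shift of an allylboron compound.

The single change between the two structures is the group on C3: a methoxy group, bound through oxygen, in the methoxy member, and a trimethylsilyl group, bound through silicon, in the trimethylsilyl member. Each reactant is otherwise built the same way. Its three-carbon chain runs C3, C1, C7, with a double bond between C3 and C1, drawn trans. C7 is a methylene carbon and carries B6, a boron atom that also holds two chlorine atoms. In both reactions B6-C3 forms and B6-C7 breaks. In the same step C1-C3 drops to a single bond and C7-C1 rises to a double bond. C3 is thereby one of the reacting atoms, the one that gains the bond to boron, and the changed group stands directly on it. In each product C3 holds four different substituents: a hydrogen, the boron with its two chlorine atoms, the vinyl unit formed by C1 and C7, and the methoxy or trimethylsilyl group. C3 is a stereocentre there, drawn with one configuration, and C7 ends as a terminal methylene carbon.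

The kind of energy and the level stay the same throughout: electronic energy, at B3LYP-D3(BJ)/def2-SVP; a barrier means, for both members, the height above the reactant at its lowest located minimum; two barriers that lie 1.0 kcal/mol or less apart count as too close to call; the energies in both media rest on the geometries optimised in the gas phase.

In the gas phase, the methoxy member has a barrier of 33.4 kcal/mol and the trimethylsilyl member one of 21.2 kcal/mol; between the two lies a gap of 12.2 kcal/mol, the trimethylsilyl member being the lower.

In a conductor-like polarizable continuum model of acetonitrile one finds a barrier of 30.5 kcal/mol for the methoxy member and of 18.4 kcal/mol for the trimethylsilyl member; between the two lies a gap of 12.1 kcal/mol, the trimethylsilyl member being the lower.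

The change from the gas phase to the conductor-like model of acetonitrile moves the methoxy member's barrier by -2.9 kcal/mol and the trimethylsilyl member's by -2.8 kcal/mol; the gap, the trimethylsilyl member's barrier less the methoxy member's, goes from -12.2 kcal/mol to -12.1 kcal/mol: a move of 0.1 kcal/mol.

Across 90 counted pairs of 91 reactions in this class, a gap moves by 0.2 kcal/mol in the median where a barrier moves by 0.5 kcal/mol (sizes alone), and by 0.4 kcal/mol or less in eight pairs of ten; of the 56 pairs whose gap is called in the gas phase, the order is kept in the conductor-like model of acetonitrile by 54, turned round by none and too close to call for 2; this pair is one of those counted.

Should a further pair of this class come up, the gap in the gas phase carries over to the conductor-like model of acetonitrile as it is, within 0.4 kcal/mol in eight cases of ten; a single barrier is another matter: its median move, 0.5 kcal/mol, is at least twice the gap's, 0.2 kcal/mol; these numbers are on the change of medium alone, not on how true the continuum model is.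

The gap of this pair moves by 0.1 kcal/mol, which lies within the 0.4 kcal/mol of eight in ten; and the order stands: the lower barrier is the trimethylsilyl member's in the gas phase and in the conductor-like model of acetonitrile.

How often such an estimate holds was counted on some computed cases of the class; for further cases it may hold less often.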